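In `C[N:7](C)C.C[CH:8](C)[F:5]>>C[N+:7](C)(C)[CH:8](C)C.[F-:5]` two bonds change: N7-C8 forms and C8-F5 breaks. On the left N7 carries three methyl groups and no formal charge; on the right it carries four carbon substituents and a formal positive charge. C8 is bonded to two methyl groups, one hydrogen and F5 on the left; on the right it is bonded to N7, and F5 stands alone as an anion. Two neutral molecules go in, and a cation and an anion come out.

As drawn, from left to right, this step is a Menshutkin reaction (an amine with an alkyl halide).

Between the two ends of this step lies a saddle point, and its height can be quoted in several ways. How high is it? And where does the figure stand as the kind of energy is changed, one term at a time?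

Unless something else is named, an energy here is an electronic energy at ωB97M-V/def2-TZVP on geometries from B3LYP-D3(BJ)/ma-def2-SVP (with p functions on hydrogen) in a conductor-like polarizable continuum model of acetonitrile, and a barrier is counted from the complex of the two partners; the geometries were optimised in that medium too. On that convention the saddle point stands at a barrier of 32.1 kcal/mol in electronic energy above the complex of the two partners at ωB97M-V/def2-TZVP//B3LYP-D3(BJ)/ma-def2-SVP (with p functions on hydrogen) in a conductor-like polarizable continuum model of acetonitrile.

What happens once the vibrations of the molecules enter the count? Zero-point energy is the first term to join, and with it the step shows a barrier of 32.5 kcal/mol in electronic energy with zero-point energy above the complex of the two partners at ωB97M-V/def2-TZVP//B3LYP-D3(BJ)/ma-def2-SVP (with p functions on hydrogen) in a conductor-like polarizable continuum model of acetonitrile. As a shift, going from electronic energy to electronic energy with zero-point energy at B3LYP-D3(BJ)/ma-def2-SVP (with p functions on hydrogen) in a conductor-like polarizable continuum model of acetonitrile moves the barrier, counted from the complex of the two partners, by 0.4 kcal/mol, which counts as about the same.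

The enthalpy of activation is the enthalpy difference between the transition state and the starting complex, which takes in the zero-point energy and the thermal energy of motion at a given temperature. For this step the calculation arrives at a barrier of 31.8 kcal/mol in enthalpy above the complex of the two partners at ωB97M-V/def2-TZVP//B3LYP-D3(BJ)/ma-def2-SVP (with p functions on hydrogen) in a conductor-like polarizable continuum model of acetonitrile. As a shift, going from electronic energy to enthalpy at B3LYP-D3(BJ)/ma-def2-SVP (with p functions on hydrogen) in a conductor-like polarizable continuum model of acetonitrile moves the barrier, counted from the complex of the two partners, by 0.3 kcal/mol, which counts as about the same.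

Free energy comes next, with every vibration treated as harmonic. That treatment yields a barrier of 35.6 kcal/mol in free energy (harmonic, 1 atm) above the complex of the two partners at ωB97M-V/def2-TZVP//B3LYP-D3(BJ)/ma-def2-SVP (with p functions on hydrogen) in a conductor-like polarizable continuum model of acetonitrile. Put as a shift, going from electronic energy to free energy (harmonic, 1 atm) at B3LYP-D3(BJ)/ma-def2-SVP (with p functions on hydrogen) in a conductor-like polarizable continuum model of acetonitrile raises the barrier, counted from the complex of the two partners, by 3.5 kcal/mol.

What does the treatment of the low modes do to that figure? Handled after Grimme, they give a barrier of 33.8 kcal/mol in free energy (low modes after Grimme, 1 atm) above the complex of the two partners at ωB97M-V/def2-TZVP//B3LYP-D3(BJ)/ma-def2-SVP (with p functions on hydrogen) in a conductor-like polarizable continuum model of acetonitrile. Put the same way, going from electronic energy to free energy (low modes after Grimme, 1 atm) at B3LYP-D3(BJ)/ma-def2-SVP (with p functions on hydrogen) in a conductor-like polarizable continuum model of acetonitrile raises the barrier, counted from the complex of the two partners, by 1.7 kcal/mol.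

The last choice is the standard state. With the other standard state, the harmonic treatment gives a barrier of 35.6 kcal/mol in free energy (harmonic, 1 M) above the complex of the two partners at ωB97M-V/def2-TZVP//B3LYP-D3(BJ)/ma-def2-SVP (with p functions on hydrogen) in a conductor-like polarizable continuum model of acetonitrile. On that same standard state, the treatment after Grimme gives a barrier of 33.8 kcal/mol in free energy (low modes after Grimme, 1 M) above the complex of the two partners at ωB97M-V/def2-TZVP//B3LYP-D3(BJ)/ma-def2-SVP (with p functions on hydrogen) in a conductor-like polarizable continuum model of acetonitrile.

Where does the step lead? The step shows a -4.8 kcal/mol reaction energy in electronic energy between the minima at the two ends of the path at B3LYP-D3(BJ)/ma-def2-SVP (with p functions on hydrogen) in a conductor-like polarizable continuum model of acetonitrile. It also shows a 1.1 kcal/mol reaction energy in electronic energy between the minima at the two ends of the path at ωB97M-V/def2-TZVP//B3LYP-D3(BJ)/ma-def2-SVP (with p functions on hydrogen) in a conductor-like polarizable continuum model of acetonitrile. The def2-TZVP basis has no diffuse functions, and so puts the fluoride ion too high in energy. B3LYP-D3(BJ)/ma-def2-SVP has them, and is the better guide here: it gives this step an electronic reaction energy of -4.8 kcal/mol between the two ends of the path, which is downhill, not uphill.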